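`N#Cc1cccc([C@:6]2(c3ccccc3)[CH2:7][C:2](=O)[O:5]2)c1>>N#Cc1cccc([C:6](c2ccccc2)=[CH2:7])c1.O=[C:2]=[O:5]`

`O=[C:2]1[CH2:7][C@@:6](c2ccccc2)(c2ccc(Br)cc2)[O:5]1>>O=[C:2]=[O:5].Brc1ccc([C:6](c2ccccc2)=[CH2:7])cc1`

Each of the two reactions drawn here, read from left to right, is a loss of carbon dioxide from a beta-lactone ([2+2] cycloreversion to an alkene).

The single change between the two structures is one aryl group on C6: the 3-cyanophenyl member carries a 3-cyanophenyl group there, and the 4-bromophenyl member carries a 4-bromophenyl group. Each reactant contains a four-membered ring of C6, C7, C2 and O5. C6 is a stereocentre bonded to O5, C7, a phenyl group and the varied aryl group. C7 is a methylene carbon between C6 and C2. C2 is the carbonyl carbon of the lactone, bonded to C7, O5 and an exocyclic oxygen. In both reactions, C7-C2 and C6-O5 break, and the ring comes apart into two molecules. C7-C6 rises to a double bond, and O5-C2 rises to a double bond. The varied group is attached directly to C6, an atom that loses its bond to O5. The substituent on its benzene ring lies further off: the cyano group stands meta to the ring carbon bonded to C6, and the bromine stands para to that carbon. The products are carbon dioxide, which contains C2, O5 and the carbonyl oxygen, and an alkene in which C6 carries the phenyl group and the varied aryl group, with C7 as its methylene end.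

Each structure is the one optimised at B3LYP-D3(BJ)/def2-SVP, whatever the level of its energy; both members' barriers are counted from the reactant at its lowest located minimum; the barriers are given in electronic energy, in the gas phase; which barrier is the lower is said only for gaps over 1.0 kcal/mol. The 3-cyanophenyl member's barrier stands at 28.5 kcal/mol and the 4-bromophenyl member's at 27.2 kcal/mol at B3LYP-D3(BJ)/def2-SVP; the 4-bromophenyl member's is the lower by 1.3 kcal/mol. At B3LYP-D3(BJ)/def2-TZVP the barrier is 24.7 kcal/mol for the 3-cyanophenyl member and 23.3 kcal/mol for the 4-bromophenyl member; between the two lies a gap of 1.4 kcal/mol, the 4-bromophenyl member being the lower. From B3LYP-D3(BJ)/def2-SVP to B3LYP-D3(BJ)/def2-TZVP the 3-cyanophenyl member's barrier moves by -3.8 kcal/mol and the 4-bromophenyl member's by -3.9 kcal/mol; the 4-bromophenyl member's barrier less the 3-cyanophenyl member's makes a gap of -1.3 kcal/mol before the change and of -1.4 kcal/mol after, a move of 0.1 kcal/mol. Over 196 counted pairs, made of 106 reactions of this class, barriers move by 3.4 kcal/mol in the median, gaps by 0.5 kcal/mol, each taken without its sign; in eight of ten pairs the gap moves by 1.0 kcal/mol at most; 151 of the pairs have a gap that is called at B3LYP-D3(BJ)/def2-SVP: at B3LYP-D3(BJ)/def2-TZVP the order is kept in 140 of these, turned round in none and too close to call in 11; the count takes in this pair too. When a further pair of the class is taken up, the gap at B3LYP-D3(BJ)/def2-SVP carries over to B3LYP-D3(BJ)/def2-TZVP as it is, within 1.0 kcal/mol in eight cases of ten; a single barrier is another matter: its median move, 3.4 kcal/mol, is at least twice the gap's, 0.5 kcal/mol; the 1.0 kcal/mol comes from the spread of the gaps' moves and says nothing of the error of either level. The gap of this pair moves by 0.1 kcal/mol, which lies within the 1.0 kcal/mol that covers eight cases of ten; the pair's order holds: the 4-bromophenyl member has the lower barrier at B3LYP-D3(BJ)/def2-SVP and at B3LYP-D3(BJ)/def2-TZVP.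

How often such an estimate holds was counted on some computed cases of the class; for further cases it may hold less often.

B3LYP-D3(BJ)/def2-TZVP puts the barriers too low: on the same geometries ωB97M-V/def2-TZVP gives 36.0 kcal/mol for the 3-cyanophenyl member and 34.8 kcal/mol for the 4-bromophenyl member.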